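In `Cl[C:5]#[N+:6][O-:7].O=C1C=C(Cl)C(=O)[CH:3]=[CH:1]1>>O=C1C=C(Cl)C(=O)[C@H:3]2[O:7][N:6]=[C:5](Cl)[C@@H:1]12`, a chlorine sits directly on C5, and a carbonyl group sits next to each of C1 and C3. As drawn, from left to right, this step is a 1,3-dipolar cycloaddition of a nitrile oxide to an alkene.

The smaller molecule is a chain of four heavy atoms: chlorine, C5, N6 and O7. C5 and N6 are joined by a triple bond, N6 carries a formal positive charge, and O7 carries a formal negative charge. The other molecule is a six-membered ring with two carbonyl groups facing each other across the ring and two carbon-carbon double bonds between them. One of these double bonds is C1-C3, and each of its carbons bears one hydrogen. The second double bond has a chlorine on one carbon and a hydrogen on the other. The chlorine-bearing carbon is bonded to the carbonyl carbon that also holds C3. C1 is bonded to the other carbonyl carbon, whose remaining ring neighbour is the hydrogen-bearing carbon of the second double bond.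

Two bonds form: C5-C1 and O7-C3. C5-N6 drops to a double bond, and C1-C3 drops to a single bond. The product has a new five-membered ring, built from C1, C3, O7, N6 and C5 and fused to the six-membered ring along C1-C3. Its formal charges are gone. C5 still bears its chlorine, while C1 and C3 each still bear one hydrogen and are now stereocentres as drawn. The chlorine-bearing double bond and both carbonyl groups stand unchanged.

Gas phase, electronic energies, barriers from the complex of the two partners; the geometries come from B3LYP-D3(BJ)/def2-SVP. The two molecules first bind to a complex that lies 7.9 kcal/mol below them at B3LYP-D3(BJ)/def2-SVP; from the separated molecules the saddle point stands at 1.0 kcal/mol: the barriers here count from the complex, where the climb starts. Keep basis-set superposition in mind: with a double-zeta basis, partners that sit close use each other's basis functions, so the complex and the saddle point both come out a few kcal/mol too low relative to the separated molecules. Between B3LYP-D3(BJ)/def2-SVP and B3LYP-D3(BJ)/def2-TZVP this step's barrier moves by +0.8 kcal/mol: from 8.9 kcal/mol to 9.7 kcal/mol. Of its class 1,474 steps are computed alike: for them that move has a median of +0.7 kcal/mol, and eight of ten lie between +0.1 kcal/mol and +1.2 kcal/mol: this step lies inside that span. What to allow for on a next step of this class computed alike: 0.6 kcal/mol around the barrier at B3LYP-D3(BJ)/def2-SVP with the class's median added, as in eight of ten or more of these steps. For this step too the sum came within the allowance: 9.6 kcal/mol, 0.1 kcal/mol from its barrier at B3LYP-D3(BJ)/def2-TZVP; taken as it is, the barrier at B3LYP-D3(BJ)/def2-SVP misses that at B3LYP-D3(BJ)/def2-TZVP by 0.8 kcal/mol; this step is one of the 1,474 steps counted.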